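`Cl/[CH:8]=[CH:2]\[CH:3]=[CH2:5].N#C[C:1]#[CH:7]`

C5-C1 and C8-C7 are the two bonds you have to make in `Cl/[CH:8]=[CH:2]\[CH:3]=[CH2:5].N#C[C:1]#[CH:7]>>N#C[C:1]1=[CH:7][C@@H:8](Cl)[CH:2]=[CH:3][CH2:5]1`. As drawn, from left to right, this step is a Diels-Alder reaction with an alkyne as the dienophile. And what do you have to break? No bond is lost outright; four bonds change their order.

Start with the two molecules. The diene is an open chain of four carbons, C8, C2, C3 and C5, with a double bond between C8 and C2, another between C3 and C5, and the single bond C3-C2 linking the two. At one end, C8 carries a chlorine and a hydrogen, and as drawn the chlorine and C3 stand cis across the C2-C8 double bond. At the other end, C5 is a methylene end with two hydrogens. C2 and C3, the inner carbons of the diene, each carry one hydrogen and form no new bond to the alkyne. What does the alkyne bring? The triple bond C1-C7, with a cyano group on C1 and a hydrogen on C7.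

Which atom of the alkyne takes which end of the diene? C5 bonds to C1, the carbon with the cyano group, and C8 bonds to C7, the carbon with the hydrogen. The triple bond C1-C7 drops to a double bond. C2-C8 drops to a single bond, and so does C5-C3, and C3-C2 rises to a double bond. At the saddle point the reacting atoms form a ring of six atoms: C1, C7, C8, C2, C3 and C5.

What is new in the product? A six-membered carbon ring. In it C8 now bears chlorine and hydrogen at a drawn stereocentre, C5 is a methylene linking C1 and C3, and C1 keeps the cyano group.

Electronic energies in the gas phase, barriers from the separated molecules; both levels on geometries from B3LYP-D3(BJ)/def2-SVP. At B3LYP/def2-SVP this step's barrier is 28.1 kcal/mol, at B3LYP-D3(BJ)/def2-SVP 19.9 kcal/mol: a move by -8.2 kcal/mol. The class's own record, 78 steps computed alike: a median move of -8.5 kcal/mol, eight of ten from -9.8 kcal/mol to -7.3 kcal/mol: this step lies inside that span. The barrier at B3LYP/def2-SVP with the class's median added came within 1.3 kcal/mol of the barrier at B3LYP-D3(BJ)/def2-SVP in eight of ten or more of these steps: allow for as much on a next step of the class. On this step itself 28.1 kcal/mol with the median added gives 19.6 kcal/mol, 0.3 kcal/mol from the 19.9 kcal/mol at B3LYP-D3(BJ)/def2-SVP: within that allowance; without the median added the miss is 8.2 kcal/mol; this step is one of the 78 steps counted.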